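`COC(=O)[C:7]1=[CH:5][CH:8]=[CH:2][CH2:9][S:3]1>>COC(=O)[C:7](/[CH:5]=[CH:8]\[CH:2]=[CH2:9])=[S:3]`

`COC[C:7]1=[CH:5][CH:8]=[CH:2][CH2:9][S:3]1>>COC[C:7](/[CH:5]=[CH:8]\[CH:2]=[CH2:9])=[S:3]`

Taken from left to right as drawn, the one reaction is a six-electron ring opening of a 2H-thiopyran, in which the bond from sulfur to the saturated ring carbon breaks, to an open-chain thiocarbonyl compound with a cis middle double bond and so is the other.

The one change between the two reactions is the group on C7: a methoxycarbonyl group in the methoxycarbonyl member, a methoxymethyl group in the methoxymethyl member. On the left-hand side of each reaction stands a six-membered ring holding one sulfur atom. The ring runs through S3, C7, C5, C8, C2 and C9, with double bonds at C7-C5 and C8-C2, and with C9 as the methylene carbon bonded to S3. On the right-hand side stands an open chain, with a thiocarbonyl group at one end and a methylene end at C9 at the other. The bond changes are the same for both members. S3-C9 breaks, and the ring is gone with it. S3-C7 rises to a double bond, as do C8-C5 and C9-C2. C5-C7 drops to a single bond, and so does C2-C8. The changed group sits on C7 on both sides, directly on an atom whose bonds change. On the left-hand side, C7 is the ring atom next to S3, one end of the bond that breaks. On the right-hand side, C7 is the thiocarbonyl carbon, bonded to S3 and C5.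

The four reaction energies are electronic energies, computed at B3LYP-D3(BJ)/def2-SVP; lower means further towards the negative; at 1.0 kcal/mol or less apart, two reaction energies are too close to call; in the solvent model no structure is relaxed again: reactants and products stand as optimised in the gas phase; a reaction energy is, for both members, the difference between the reactant and the product, each at its lowest located minimum, left-hand side subtracted from right-hand side. In the gas phase, 19.2 kcal/mol is computed as the reaction energy of the methoxycarbonyl member, 13.9 kcal/mol as that of the methoxymethyl member; the difference comes to 5.3 kcal/mol, and the lower value belongs to the methoxymethyl member. For the reaction energy in a conductor-like polarizable continuum model of toluene the calculation returns 19.3 kcal/mol for the methoxycarbonyl member and 13.8 kcal/mol for the methoxymethyl member: the methoxymethyl member is lower in reaction energy by 5.5 kcal/mol. On paper, the methoxymethyl member's reaction forwards and the methoxycarbonyl member's backwards add up to an exchange, whose energy is the methoxymethyl member's reaction energy less the methoxycarbonyl member's. Between the gas phase and the conductor-like model of toluene the shifts in reaction energy are +0.1 kcal/mol for the methoxycarbonyl member, -0.1 kcal/mol for the methoxymethyl member: the difference goes from -5.3 kcal/mol to -5.5 kcal/mol, a change of 0.2 kcal/mol. In this class, where 222 pairs of 205 reactions are counted, a reaction energy shifts by 0.7 kcal/mol in the median, a difference by 0.3 kcal/mol (sizes only); eight in ten differences change by 0.6 kcal/mol at most; for the 181 pairs that can be ranked in the gas phase, the ranking in the conductor-like model of toluene is the same in 177, reversed in none and too close to call in 4; that count includes this pair. In the case of one more pair from this class, carry the difference in the gas phase over unchanged; eight times out of ten the difference in the conductor-like model of toluene lies within 0.6 kcal/mol of that; the lower member stays the lower in 177 of 181 pairs that can be ranked; for a single reaction energy the median shift is 0.7 kcal/mol, two times the difference's 0.3 kcal/mol or more; the accuracy of the continuum model is not what these counts test. This pair's own difference changes by 0.2 kcal/mol between the two settings, within the rule's 0.6 kcal/mol; in the gas phase as in the conductor-like model of toluene, the lower reaction energy belongs to the methoxymethyl member.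

How often such an estimate holds was counted on some computed cases of the class; for further cases it may hold less often.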